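`C[C:7](C)(Cl)[C:5](=O)[N:3]=[N+:4]=[N-:9]`

One bond to make, C7-N3, and two to break, C7-C5 and N3-N4, stand in `C[C:7](C)(Cl)[C:5](=O)[N:3]=[N+:4]=[N-:9]>>C[C:7](C)(Cl)[N:3]=[C:5]=O.[N:4]#[N:9]`. As drawn, from left to right, this step is a Curtius rearrangement. On the left is one molecule, an acyl azide. C7 carries two methyl groups and a chlorine atom, and its fourth bond runs to the carbonyl carbon C5, which holds the oxygen by a double bond. C5 is also bonded to N3, the inner end of a chain of three nitrogens, N3, N4 and N9. N4 carries a formal positive charge and N9 a formal negative charge. On the right are two molecules. One is an isocyanate, in which N3 stands between C7 and C5, and C5 is bonded to the oxygen. Here C5-N3 rises to a double bond. The other is dinitrogen, made of N4 and N9 alone, and N4-N9, drawn double in the azide, is a triple bond here. Neither product carries a formal charge. All energies are electronic energies in the gas phase; both levels are run on one set of geometries, from B3LYP-D3(BJ)/def2-SVP; by reaction energy is meant the difference between the separate, relaxed molecules of the two sides. From B3LYP/def2-SVP to B3LYP-D3(BJ)/def2-SVP this step's reaction energy goes from -50.4 kcal/mol to -47.1 kcal/mol; that is a shift of +3.3 kcal/mol. Within the class, over 224 counted steps, the median shift is +3.2 kcal/mol, with eight of ten between +2.4 kcal/mol and +3.8 kcal/mol; this step, one of those counted, lies inside that span. For a further step in this class, its reaction energy at B3LYP/def2-SVP plus 3.2 kcal/mol stands for the one at B3LYP-D3(BJ)/def2-SVP, give or take 0.8 kcal/mol, as far as that span reaches from the median; what the margin covers is the shift's spread among the counted steps, not the error of either level. This step by the rule: -50.4 kcal/mol plus 3.2 kcal/mol comes to -47.2 kcal/mol; the calculation at B3LYP-D3(BJ)/def2-SVP has -47.1 kcal/mol, 0.1 kcal/mol away, inside the margin. With the geometries unchanged, a better level, ωB97M-V/def2-TZVP, gives this step a reaction energy of -56.5 kcal/mol.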